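`CC(C)(C)[C:3]#[N+:1][N-:5]/[C:6](C1CC1)=[N:2]/C`

C3-N2 is the one bond that has to be made, and none has to break, in the step drawn as `CC(C)(C)[C:3]#[N+:1][N-:5]/[C:6](C1CC1)=[N:2]/C>>CC(C)(C)[c:3]1[n:2](C)[c:6](C2CC2)[n:5][n:1]1`. As drawn, from left to right, this step is a ring closure of an N-imidoyl nitrile imine to a 4H-1,2,4-triazole. C3 carries the tert-butyl group, N2 carries the methyl group and C6 carries the cyclopropyl group. The drawing puts a formal positive charge on N1 and a formal negative charge on N5, and the product carries no formal charges. The product is drawn with a five-membered ring of three nitrogen atoms and two carbon atoms. In the reactant, C3-N1 is drawn as a triple bond, C6-N2 as a double bond and N5-C6 as a single bond.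

Besides lengths, this step calls for bond orders and charges. The charges are IAO charges and the bond orders are of Wiberg's kind, in the IAO basis, at B3LYP-D3(BJ)/def2-SVP. What has to be known? How wide is the gap between C3 and N2 at the saddle point? Does the new bond run ahead of the three drawn bonds, or do they all shift in concert? Does charge pass between the two ends of the gap?

Start with the distance. The saddle point shows C3-N2 measuring 2.52 Å at the transition state, and the finished ring has C3-N2 measuring 1.39 Å at the product end of the path. What does bonding across that gap amount to? The optimised structure has a C3-N2 bond order of 0.16 at the transition state. C3-N2 has made 9% of its change in bond order. The saddle point is early. And the other three bonds? The same structure has a C3-N1 bond order of 2.26 at the transition state, a C6-N2 bond order of 1.70 and an N5-C6 bond order of 1.13.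

Now the charge question, taken atom by atom. The carbon end of the gap appears as C3 with a charge of 0.03 e at the reactant end of the path and C3 with a charge of 0.11 e at the transition state. The nitrogen end appears as N2 with a charge of -0.38 e at the reactant end of the path and N2 with a charge of -0.37 e at the transition state.

How high is the saddle point, then? An energy needs its terms stated: the level is ωB97M-V/def2-TZVP//B3LYP-D3(BJ)/def2-SVP in the gas phase, the energies are given in electronic energy and a barrier is counted from the reactant at its lowest located minimum, unless something else is named. Can a single functional be trusted with a climb of this kind? Five of them can be set side by side: the barrier in electronic energy above the reactant at its lowest located minimum in the gas phase, always with the saddle point and the minima on both sides as optimised at B3LYP-D3(BJ)/def2-SVP, comes to 3.7 kcal/mol at B3LYP-D3(BJ)/def2-SVP, 3.7 kcal/mol at M06-2X/6-31G(d), 3.8 kcal/mol at PBE0-D3(BJ)/def2-SVP, 3.1 kcal/mol at ωB97X-D/6-311+G(d,p) and 2.4 kcal/mol at ωB97M-V/def2-TZVP. Is the gas phase a safe medium for a reactant drawn with formal charges? At B3LYP-D3(BJ)/def2-SVP, in electronic energy, the SMD (solvation model based on density) continuum model of acetonitrile in place of the gas phase moves the barrier, counted from the reactant at its lowest located minimum, by 0.5 kcal/mol: the two values count as about the same. The second continuum case runs the same way: at B3LYP-D3(BJ)/def2-SVP, in electronic energy, the SMD (solvation model based on density) continuum model of toluene in place of the gas phase moves the barrier, counted from the reactant at its lowest located minimum, by 0.4 kcal/mol: the two values count as about the same.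

One question remains: where does the step end? The ring lies at a reaction energy of -61.5 kcal/mol at ωB97M-V/def2-TZVP//B3LYP-D3(BJ)/def2-SVP in the gas phase, in electronic energy, between the reactant and the product, each at its lowest located minimum.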